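The structures already show which groups stand at the reacting atoms: `O=S(=O)(c1ccccc1)[CH:6]=[N+:4]=[N-:8].CS[CH:3]=[CH2:1]>>CS[C@H:3]1[C@H:6](S(=O)(=O)c2ccccc2)[N:4]=[N:8][CH2:1]1`. On the diazo side, C6 carries one hydrogen and the phenylsulfonyl group and is bonded to N4, which carries the formal positive charge; the terminal N8 carries the formal negative charge. On the alkene side, C3 carries one hydrogen and the methylthio group, while C1 is a bare methylene end. C6-C3 forms and N8-C1 forms, so the sulfonyl-bearing carbon becomes bonded to the sulfur-bearing carbon, and the terminal nitrogen becomes bonded to the methylene carbon. C3-C1 drops to a single bond, and C6-N4 drops to a single bond. The drawn product is a five-membered ring containing a nitrogen-nitrogen double bond.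

As drawn, from left to right, this step is a 1,3-dipolar cycloaddition of a diazo compound to an alkene.

The saddle point and the minima on both sides were optimised at B3LYP-D3(BJ)/def2-SVP in gas phase, and at the saddle point the reacting atoms form a ring of five atoms. The other two levels discussed here are single points on those optimised structures. How high is the barrier at the geometry's own level? What do the two single points give? How far does each stand from the geometry's own level? The discussion concerns these levels and this one saddle point alone.

What follows is electronic energy at B3LYP-D3(BJ)/def2-SVP in the gas phase wherever nothing else is named, with each barrier counted from the separated molecules. For the geometry's own level, the calculation gives a barrier in electronic energy above the separated molecules at B3LYP-D3(BJ)/def2-SVP in the gas phase that comes to 7.8 kcal/mol. The first single point yields a barrier in electronic energy above the separated molecules at B3LYP/def2-SVP//B3LYP-D3(BJ)/def2-SVP in the gas phase that comes to 17.9 kcal/mol. The second single point comes out with a barrier in electronic energy above the separated molecules at PBE0-D3(BJ)/def2-TZVP//B3LYP-D3(BJ)/def2-SVP in the gas phase that comes to 12.2 kcal/mol.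

Now the two sides of the step, the separated molecules and the ring. Between them, the geometry's own level places a reaction energy of -38.8 kcal/mol in electronic energy between the separate, relaxed molecules of the two sides at B3LYP-D3(BJ)/def2-SVP in the gas phase. The first single point yields a reaction energy of -29.3 kcal/mol in electronic energy between the separate, relaxed molecules of the two sides at B3LYP/def2-SVP//B3LYP-D3(BJ)/def2-SVP in the gas phase. The second comes out with a reaction energy of -40.2 kcal/mol in electronic energy between the separate, relaxed molecules of the two sides at PBE0-D3(BJ)/def2-TZVP//B3LYP-D3(BJ)/def2-SVP in the gas phase.

That leaves the distance of each single-point barrier from the barrier of the geometry's own level. For the first single point, set against B3LYP-D3(BJ)/def2-SVP, B3LYP/def2-SVP//B3LYP-D3(BJ)/def2-SVP raises the barrier, counted from the separated molecules, by 10.1 kcal/mol, both in electronic energy in the gas phase. For the second, set against B3LYP-D3(BJ)/def2-SVP, PBE0-D3(BJ)/def2-TZVP//B3LYP-D3(BJ)/def2-SVP raises the barrier, counted from the separated molecules, by 4.4 kcal/mol, both in electronic energy in the gas phase.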